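Which bonds change in the step `C[C:8]([CH3:1])=[C:3](C)[CH-:10][N+:2]#[C:7]c1ccc(C#N)cc1>>C[C:8](=[CH2:1])/[C:3](C)=[CH:10]\[N:2]=[CH:7]\c1ccc(C#N)cc1`, and what barrier does the calculation give for it?

H1-C7 forms and H1-C1 breaks. The step drawn here, read from left to right, is a [1,6] shift of hydrogen from a methyl group, cis to the dipole on the far carbon of the vinyl group, to the nitrile carbon of a C-vinyl nitrile ylide, giving a 2-azatriene. The reactant is neutral overall and carries two formal charges: C10 bears the negative charge and one hydrogen, and N2, bonded to C10, bears the positive charge and is drawn with a triple bond to the nitrile carbon C7. C7 carries a benzene ring with a cyano group para to C7, and it has no hydrogen. On its other side, C10 is bonded to C3, which bears a methyl group and is drawn with a double bond to C8. C8 bears a second methyl group as well as C1, the methyl carbon that holds H1 and two further hydrogens. The chain from C1 through C8, C3, C10 and N2 to C7 counts six atoms, and H1 passes from the one end of it to the other. In the product both formal charges are gone, C7 bears the former H1, and C1 is a methylene end. C1-C8 rises to a double bond, C3-C10 rises to a double bond, C8-C3 drops to a single bond, and the triple bond at nitrogen is now drawn as a double bond.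

On geometries from B3LYP-D3(BJ)/def2-SVP throughout: electronic energies in the gas phase, with barriers from the reactant at its lowest located minimum. From M06-2X/def2-TZVP to ωB97M-V/def2-TZVP this step's barrier goes from 15.2 kcal/mol to 13.6 kcal/mol: by -1.6 kcal/mol. The class's own record, 166 steps computed alike: a median move of -1.0 kcal/mol, eight of ten from -1.5 kcal/mol to -0.7 kcal/mol: this step lies under the lower end of that span. For a next step of this class computed alike, add the class's median to its barrier at M06-2X/def2-TZVP and allow 0.5 kcal/mol either way for the barrier at ωB97M-V/def2-TZVP: among the steps counted the allowance covered eight of ten or more. This step's own barriers, 15.2 kcal/mol at M06-2X/def2-TZVP and 13.6 kcal/mol at ωB97M-V/def2-TZVP, differ by 1.6 kcal/mol; the sum with the median, 14.2 kcal/mol, is 0.6 kcal/mol off, outside the allowance. The 166 steps counted include this step.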